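The forecaster could see the two drawn structures, the list of bonds that change, and the method to be used. It could see no energy, no distance and no bond order. The starting material is `[H]/N=C/C(C)(C)C(C)(C)N`, written with labels as `[H]/[N:5]=[CH:6]/[C:2](C)([CH3:8])[C:9](C)(C)N`, and it goes over into `[CH2:8]=[C:2](C)[CH:6]([NH2:5])[C:9](C)(C)N`. Reading the drawings, H8 sits on the methyl carbon C8, which hangs on the quaternary carbon C2. C2 also carries the imine carbon C6 and the amine-bearing carbon C9. In the product the former H8 is on the nitrogen N5, C9 is attached to C6, the imine bond C6-N5 has dropped to a single bond, and C2 and C8 make up a terminal alkene. So C8-H8 breaks, N5-H8 forms, C9-C2 breaks and C9-C6 forms, all in the same step. The reacting atoms form a ring of six atoms at the saddle point.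

From these structures the forecaster reasoned that a shift of an alkyl group to the neighbouring carbon was coupled here to a hydrogen transfer from carbon to nitrogen. It thought that neither part would be easy. The shift should pass through a bridged arrangement of C9 over C2 and C6, and the hydrogen would have to travel through a cramped, bent geometry. The forecaster argued that C9 could carry some positive character with the help of its two methyl groups and its amino group, and that this should take something off the cost. Even so, the forecaster concluded that the cleavage of a carbon-carbon bond and a carbon-hydrogen bond in one event would be costly. On the position of the saddle point, the forecaster judged that the two sides should lie close in energy, so it expected a transition state about midway. It pictured H8 shared between C8 and N5, with C8-H8 expected to be stretched. The new contact of C9 with C6 was expected to be still long.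

Now to what the calculation gives, starting with the geometry. The migrating carbon begins with C9-C2 at 1.60 Å at the reactant end of the path, and the saddle point has C9-C2 at 2.02 Å at the transition state. On the receiving side the optimised structure shows C9-C6 at 2.58 Å. The forecast of 2.10 Å for C9-C6 came out 0.48 Å too short. For reference, the finished bond is C9-C6 at 1.58 Å at the product end of the path.

The hydrogen comes next. It starts with C8-H8 at 1.10 Å at the reactant end of the path, and the computed saddle point has C8-H8 at 1.85 Å at the transition state. On this distance, the forecast of 1.35 Å for C8-H8 came out 0.50 Å too short. Toward the nitrogen the same structure has N5-H8 at 1.10 Å.

Lengths alone do not say how far each bond has come, and here bond orders help; the charges are IAO charges and the bond orders are of Wiberg's kind, in the IAO basis, at B3LYP-D3(BJ)/def2-SVP. For the hydrogen pair, C8-H8 has made 80% of its change in bond order at the transition state, and N5-H8 has made 75% of its change in bond order. For the carbon pair, C9-C2 has made 46% of its change in bond order, and C9-C6 has made 11% of its change in bond order. Across the two pairs, C8-H8 is further along than C9-C2 at the transition state, and N5-H8 is further along than C9-C6 at the transition state. The spread among them is expressed by a synchronicity of 0.70 at the transition state. C8 carries a charge of -0.38 e on C8 at the reactant end of the path and a charge of -0.66 e on C8 at the transition state. On average the four forming and breaking bonds stand at 53% of their change in bond order. As to where the saddle point lies along the path, the blind forecast that the transition state would be central holds: the saddle point is central.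

What remains is the energy. As a convention, energies are given in electronic energy at M06-2X/def2-TZVP//B3LYP-D3(BJ)/def2-SVP in the gas phase, unless something else is named, and a barrier is counted from the minimum at the reactant end of the path. The two ends of the path are separated by a 1.0 kcal/mol reaction energy in electronic energy between the minima at the two ends of the path at M06-2X/def2-TZVP//B3LYP-D3(BJ)/def2-SVP in the gas phase. The climb to the saddle point comes out as a 74.8 kcal/mol barrier in electronic energy above the minimum at the reactant end of the path at M06-2X/def2-TZVP//B3LYP-D3(BJ)/def2-SVP in the gas phase. The blind forecast of 64.0 kcal/mol for the barrier in electronic energy above the minimum at the reactant end of the path at M06-2X/def2-TZVP//B3LYP-D3(BJ)/def2-SVP in the gas phase came out 10.8 kcal/mol too low.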